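`Clc1ccccc1-c1cccc[n:6]1.C[C:1](=[O:2])[O:3][OH:7]`

Let us begin with what sits where on the board. N6 is the ring nitrogen of a pyridine, and the carbon next to it carries an ortho-chlorophenyl ring. In the peracid, C1 carries a methyl group and the carbonyl oxygen O2, and it is joined through O3 to O7, which holds H7. The reaction as drawn is `Clc1ccccc1-c1cccc[n:6]1.C[C:1](=[O:2])[O:3][OH:7]>>Clc1ccccc1-c1cccc[n+:6]1[O-:7].C[C:1]([OH:2])=[O:3]`. As drawn, from left to right, this step is an oxidation of a pyridine at nitrogen to its N-oxide by a peracid. Reading across the arrow, N6-O7 forms and H7-O2 forms, while O7-H7 breaks and O7-O3 breaks. In the drawn acid, O3-C1 rises to a double bond and C1-O2 drops to a single bond.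

From the structures alone, the forecaster reasoned that the lone pair on N6 would attack O7 along the axis of the peroxide. It reasoned that the chlorophenyl ring next to N6 should raise the barrier somewhat. The weak peroxide bond should hold the barrier down again. N6-O7 would form as O7-O3 stretches, with the two changes advancing in step. H7 should stay on O7 through the saddle point and pass to O2 only on the far side of it. That would give a path in two stages, the oxygen transfer and then the proton relay. The forecaster expected the transition state to sit centrally in the oxygen transfer.

Before we write any energy, the level is B3LYP-D3(BJ)/def2-SVP in the gas phase and the energies are given in electronic energy, unless something else is named; a barrier is counted from the complex of the two partners. The bond orders are of Wiberg's kind, in the IAO basis. Let us put up N6-O7, H7-O2, O7-H7 and O7-O3 in one column. At 1% of the stretch of the path in which the bonds change the electronic energy at B3LYP-D3(BJ)/def2-SVP in the gas phase is 15.2 kcal/mol above the complex of the two partners, with N6-O7 at 2.19 Å (bond order 0.10), H7-O2 at 1.76 Å (0.09), O7-H7 at 0.99 Å (0.74), O7-O3 at 1.50 Å (0.87).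

Where does the transition state lie? The transition state comes at 45% of the stretch of the path in which the bonds change. The blind forecast that the transition state would be central does not hold: judged by how far the bond changes have come at the transition state, 30% on average (under 40% early, over 60% late), the transition state is early; the per cent of the stretch says where it lies on the way, which is another measure.

How high does it stand? The calculation gives a barrier in electronic energy above the complex of the two partners at ωB97M-V/def2-TZVP//B3LYP-D3(BJ)/def2-SVP in the gas phase that comes to 31.4 kcal/mol. The path itself carries a barrier in electronic energy above the complex of the two partners at B3LYP-D3(BJ)/def2-SVP in the gas phase that comes to 25.1 kcal/mol. The blind forecast of 16.0 kcal/mol for the barrier in electronic energy above the complex of the two partners at B3LYP-D3(BJ)/def2-SVP in the gas phase was 9.1 kcal/mol too low.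

Let us go back to O7-O3 and H7-O2 on the board. At 50% of the stretch of the path in which the bonds change the electronic energy at B3LYP-D3(BJ)/def2-SVP in the gas phase is 24.9 kcal/mol above the complex of the two partners, with N6-O7 at 1.77 Å (bond order 0.55), H7-O2 at 1.56 Å (0.19), O7-H7 at 1.03 Å (0.67), O7-O3 at 1.95 Å (0.39). At 50% of that stretch the path is not yet at its end: the energy there lies 52.1 kcal/mol above the minimum at the product end of the path. Next comes a reaction energy in electronic energy between the minima at the two ends of the path at B3LYP-D3(BJ)/def2-SVP in the gas phase that comes to -27.2 kcal/mol.

Do the bonds change together or one after the other? Along the path O7-O3 changes before H7-O2, and along the path N6-O7 changes before O7-H7. The blind forecast that the two bonds would change together along the path is left without a verdict here. Now the shape of the path. The forecast that the path would run in two stages does not hold: the path runs in one stage.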